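The bonds to be made and broken can be read off `CO[C@H:7]([CH:2]=[CH2:3])[C@H:1](OC)[CH:5]=[CH2:4]>>CO/[CH:7]=[CH:2]\[CH2:3][CH2:4]/[CH:5]=[CH:1]\OC`: C3-C4 forms and C7-C1 breaks. C7 and C1 each carry a methoxy group and a vinyl group, and they are bonded to each other in the reactant. C2-C7 rises to a double bond, and so does C1-C5. C3-C2 drops to a single bond, and so does C5-C4. Each methoxy group ends up on a carbon of a new double bond, and the two former vinyl ends, C3 and C4, become the methylene carbons at the middle of the chain.

As drawn, from left to right, this step is a Cope rearrangement.

What shape does the path pass through? At the saddle point the reacting atoms form a ring of six atoms, in a chair. That saddle point and the minima on both sides were optimised at B3LYP-D3(BJ)/def2-SVP in gas phase.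

How high is the barrier on this path? For all that comes, unless the sentence names something else, read every energy as electronic energy at B3LYP-D3(BJ)/def2-SVP in the gas phase and every barrier as measured from the reactant at its lowest located minimum. The calculation gives a 28.5 kcal/mol barrier at B3LYP-D3(BJ)/def2-SVP in the gas phase, in electronic energy, above the reactant at its lowest located minimum.

What do other levels make of the same structures? Each of them is a single point on the optimised geometries, taken basis set by basis set and then functional by functional.

The opening pair of single points gives a 31.9 kcal/mol barrier at B3LYP/6-31G(d)//B3LYP-D3(BJ)/def2-SVP in the gas phase, in electronic energy, above the reactant at its lowest located minimum and a 28.7 kcal/mol barrier at B3LYP-D3(BJ)/6-31G(d)//B3LYP-D3(BJ)/def2-SVP in the gas phase, in electronic energy, above the reactant at its lowest located minimum. The next basis set brings a 28.0 kcal/mol barrier at B3LYP-D3(BJ)/def2-TZVP//B3LYP-D3(BJ)/def2-SVP in the gas phase, in electronic energy, above the reactant at its lowest located minimum. Two further functionals remain, and the first of them comes out with a 30.3 kcal/mol barrier at PBE0-D3(BJ)/def2-SVP//B3LYP-D3(BJ)/def2-SVP in the gas phase, in electronic energy, above the reactant at its lowest located minimum. The series ends with a 35.0 kcal/mol barrier at ωB97X-D/def2-TZVP//B3LYP-D3(BJ)/def2-SVP in the gas phase, in electronic energy, above the reactant at its lowest located minimum.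

Where does the product stand against the reactant? The step as a whole comes to a -8.1 kcal/mol reaction energy at B3LYP-D3(BJ)/def2-SVP in the gas phase, in electronic energy, between the reactant and the product, each at its lowest located minimum. The opening pair of single points gives a -7.9 kcal/mol reaction energy at B3LYP/6-31G(d)//B3LYP-D3(BJ)/def2-SVP in the gas phase, in electronic energy, between the reactant and the product, each at its lowest located minimum and a -7.9 kcal/mol reaction energy at B3LYP-D3(BJ)/6-31G(d)//B3LYP-D3(BJ)/def2-SVP in the gas phase, in electronic energy, between the reactant and the product, each at its lowest located minimum. The next pair gives a -8.0 kcal/mol reaction energy at B3LYP-D3(BJ)/def2-TZVP//B3LYP-D3(BJ)/def2-SVP in the gas phase, in electronic energy, between the reactant and the product, each at its lowest located minimum and a -9.0 kcal/mol reaction energy at PBE0-D3(BJ)/def2-SVP//B3LYP-D3(BJ)/def2-SVP in the gas phase, in electronic energy, between the reactant and the product, each at its lowest located minimum. The series ends with a -8.1 kcal/mol reaction energy at ωB97X-D/def2-TZVP//B3LYP-D3(BJ)/def2-SVP in the gas phase, in electronic energy, between the reactant and the product, each at its lowest located minimum.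

How far, then, does each barrier stand from the value at the level of the geometry? Taking the levels in the same order, set against B3LYP-D3(BJ)/def2-SVP, B3LYP/6-31G(d)//B3LYP-D3(BJ)/def2-SVP raises the barrier, counted from the reactant at its lowest located minimum, by 3.4 kcal/mol; both barriers are in electronic energy in the gas phase. For the second single point, set against B3LYP-D3(BJ)/def2-SVP, B3LYP-D3(BJ)/6-31G(d)//B3LYP-D3(BJ)/def2-SVP moves the barrier, counted from the reactant at its lowest located minimum, by 0.2 kcal/mol: the two values count as about the same; both barriers are in electronic energy in the gas phase. For the third, set against B3LYP-D3(BJ)/def2-SVP, B3LYP-D3(BJ)/def2-TZVP//B3LYP-D3(BJ)/def2-SVP moves the barrier, counted from the reactant at its lowest located minimum, by 0.5 kcal/mol: the two values count as about the same; both barriers are in electronic energy in the gas phase. Turning to the next functional, set against B3LYP-D3(BJ)/def2-SVP, PBE0-D3(BJ)/def2-SVP//B3LYP-D3(BJ)/def2-SVP raises the barrier, counted from the reactant at its lowest located minimum, by 1.8 kcal/mol; both barriers are in electronic energy in the gas phase. For the final level of the series, set against B3LYP-D3(BJ)/def2-SVP, ωB97X-D/def2-TZVP//B3LYP-D3(BJ)/def2-SVP raises the barrier, counted from the reactant at its lowest located minimum, by 6.5 kcal/mol; both barriers are in electronic energy in the gas phase.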